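Start with what is drawn: `CC(=O)Oc1cccc([C:5]#[N+:6][S-:3])c1.CO[CH:1]=[CH2:4]>>CO[C@@H:1]1[C:5](c2cccc(OC(C)=O)c2)=[N:6][S:3][CH2:4]1`. The forecaster reasoned that this dipole was a reactive one and that its intrinsic barrier should be small. As drawn, from left to right, this step is a 1,3-dipolar cycloaddition of a nitrile sulfide to an alkene. Partner A is `CC(=O)Oc1cccc([C:5]#[N+:6][S-:3])c1`, which bears S3, C5 and N6, and partner B is `[CH2:4]=[CH:1]OC`, which bears C1 and C4. Two bonds form, C5-C1 and S3-C4. The product holds a five-membered ring. The methoxy group sits on C1.

The forecaster reasoned that this group made C4 the nucleophilic end of the alkene. The forecaster expected S3-C4 to be the more developed contact and C5-C1 to stay slightly longer. The forecaster argued that sulfur-carbon bonds were long by nature, so even an advanced S3-C4 contact should sit at a long distance. The forecaster concluded that both new bonds should still be long at the transition state, and that the transition state should be early. The forecaster reasoned that bringing two molecules together should carry an entropic penalty, so the free-energy barrier should stand considerably above the electronic one.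

What counts as a barrier has to be fixed before any energy is named: what follows is free energy (low modes after Grimme, 1 M) at ωB97M-V/def2-TZVP on geometries from B3LYP-D3(BJ)/def2-SVP in the gas phase wherever nothing else is named, with each barrier counted from the separated molecules. What kind of path connects the two ends? The optimised structure at the saddle point has a single imaginary frequency of 403i cm-1, and the path has a single stage.

How high is the climb? On the electronic surface the calculation has a barrier in electronic energy above the separated molecules at B3LYP-D3(BJ)/def2-SVP in the gas phase that comes to 7.4 kcal/mol. In free energy the step has a barrier in free energy (low modes after Grimme, 1 M) above the separated molecules at ωB97M-V/def2-TZVP//B3LYP-D3(BJ)/def2-SVP in the gas phase that comes to 24.9 kcal/mol, and the blind forecast of 22.0 kcal/mol for the barrier in free energy (low modes after Grimme, 1 M) above the separated molecules at ωB97M-V/def2-TZVP//B3LYP-D3(BJ)/def2-SVP in the gas phase was 2.9 kcal/mol too low. Where does the path end? The step closes with a -32.5 kcal/mol reaction energy in free energy (low modes after Grimme, 1 M) between the separate, relaxed molecules of the two sides at ωB97M-V/def2-TZVP//B3LYP-D3(BJ)/def2-SVP in the gas phase.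

What does each partner pay to reach the saddle point? The electronic distortion energy of partner B at B3LYP-D3(BJ)/def2-SVP in the gas phase, 7.7 kcal/mol, is smaller than that of partner A, 19.8 kcal/mol. Set against that payment stands an electronic interaction energy of -20.2 kcal/mol between the two distorted partners at the transition state at B3LYP-D3(BJ)/def2-SVP in the gas phase. Which pairing of frontier orbitals has the narrower gap? The gap from the HOMO of partner B to the LUMO of partner A at B3LYP-D3(BJ)/def2-SVP, 4.3 eV, is smaller than the gap from the HOMO of partner A to the LUMO of partner B at B3LYP-D3(BJ)/def2-SVP, 6.6 eV. Charge and bond order need a definition before they are used: charges are IAO charges and bond orders are Wiberg bond orders in the IAO basis, at B3LYP-D3(BJ)/def2-SVP. And how much charge has crossed between the partners by then? Partner A has taken up 0.03 e of charge at the transition state, and partner B has given up 0.03 e of charge at the transition state.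

Now the distances, each with its yardstick. In the finished ring the calculation has C5-C1 at 1.54 Å at the product end of the path, and the transition state has C5-C1 at 2.19 Å at the transition state. The forecast of 2.45 Å for C5-C1 was 0.26 Å too long. The sulfur contact needs the same two values: the path ends with S3-C4 at 1.84 Å at the product end of the path, and the transition state has S3-C4 at 2.67 Å at the transition state. The forecast of 2.40 Å for S3-C4 was 0.27 Å too short.

Distances between different pairs of atoms are hard to compare, so what measures how far each bond has come? The two forming bonds carry a C5-C1 bond order of 0.32 and an S3-C4 bond order of 0.30. Beside them stand a C5-N6 bond order of 2.07 and a C1-C4 bond order of 1.54. As for progress, C5-C1 has made 34% of its change in bond order, and S3-C4 has made 30% of its change in bond order. On average the two forming bonds stand at 32% of their change in bond order, and the blind forecast that the transition state would be early holds: this is an early transition state.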